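Start with the groups on the reacting atoms, and read them off the reaction as drawn: `C[C:7]#[N+:6][N-:4][C:1](c1cccc(C(F)(F)F)c1)=[O:5]>>C[c:7]1[n:6][n:4][c:1](-c2cccc(C(F)(F)F)c2)[o:5]1`. As drawn, from left to right, this step is a ring closure of an N-acyl nitrile imine to a 1,3,4-oxadiazole.

What do you see at one end of the chain? C7 carries a methyl group and is tied to N6 by a triple bond. N6 bears a formal positive charge, and its neighbour N4 bears a formal negative charge. What stands on N4? The acyl carbon C1, which has a double bond to O5 and a phenyl ring as its third substituent. That phenyl ring carries a trifluoromethyl group meta to its bond to C1. O5 is bonded to C1 alone, and you have reached the other end of the chain. Walk it once more and you can count five atoms in an open row: C7, N6, N4, C1, O5.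

Which bonds must change? Join the two ends of the row: C7-O5 forms, and it is the one new bond between atoms that were apart. The remaining changes are changes of order between atoms that are already bonded. N4-C1 rises to a double bond. C1-O5 drops to a single bond. C7-N6 drops to a double bond. Does any bond break? None does, as drawn.

What is new in the product? A five-membered ring now closes through O5, and the two formal charges are gone. C7 now bears O5 beside its methyl group, and O5 stands between C7 and C1.

The geometries come from B3LYP-D3(BJ)/def2-SVP; the barriers, electronic energies in the gas phase, count from the reactant at its lowest located minimum. This step's barrier is 8.4 kcal/mol at M06-2X/def2-TZVP and 5.2 kcal/mol at ωB97M-V/def2-TZVP: it moves by -3.2 kcal/mol. The class's own record, 97 steps computed alike: a median move of -3.2 kcal/mol, eight of ten from -3.4 kcal/mol to -3.1 kcal/mol: this step lies inside that span. For a next step of this class computed alike: add the class's median to the barrier at M06-2X/def2-TZVP and allow for 0.2 kcal/mol: in eight of ten or more of these steps the sum lay that near the barrier at ωB97M-V/def2-TZVP. For this step too the sum came within the allowance: 5.2 kcal/mol, 0.0 kcal/mol from its barrier at ωB97M-V/def2-TZVP; taken as it is, the barrier at M06-2X/def2-TZVP misses that at ωB97M-V/def2-TZVP by 3.2 kcal/mol; this step is itself among the 97 steps counted.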